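A ring. The forecaster thought of a six-membered cycle as soon as it saw `C[C:3](O)([O:2][CH:4]=[O:5])[NH2:7]`. I trace it myself. H7 sits on N7. N7 is bonded to C3. C3 carries O2. O2 is bonded to C4. C4 carries O5 by a double bond. Six atoms, and H7 can close the loop onto O5.

What has to happen is fixed by the products, `[H]/[N:7]=[C:3](/C)O` and `[O:2]=[CH:4][OH:5]`. O5-H7 forms. N7-H7 breaks. C3-O2 breaks. C3-N7 and C4-O2 rise to double bonds, and C4-O5 drops to a single bond. The formate group leaves as formic acid. C3 keeps its methyl group and its hydroxyl group.

Now the forecaster's reasoning. It reasoned that the lone pair on N7 would push toward C3 as O2 pulls away. The forecaster thought the formate group should be a good leaving group, since the charge gathering on O2 would be spread over the fragment and quenched by the incoming proton. Departure of O2 and the proton transfer were expected to reinforce each other. On the cost, the forecaster argued that a strong bond from nitrogen to hydrogen and a carbon-oxygen sigma bond would both have to be cleaved. It expected the barrier to be neither small nor as large as that of a heterolysis in separate steps. On the geometry, the forecaster reasoned that C3-O2 should be considerably stretched, since cleavage to a good leaving group would be well advanced. It expected N7-H7 to be moderately elongated, with the proton still closer to N7 than to O5, because the proton transfer should trail the heavy-atom motion. The transition state as a whole was guessed to be central.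

I move on to the calculation, geometry to begin with. The reactant end of the path has C3-O2 measuring 1.52 Å at the reactant end of the path and N7-H7 measuring 1.02 Å. The saddle point found by the calculation shows O5-H7 at 1.54 Å and N7-H7 at 1.09 Å and C3-O2 at 2.21 Å at the transition state.

How far has each bond gone? A convention is needed here: the charges are IAO charges and the bond orders are of Wiberg's kind, in the IAO basis, at B3LYP-D3(BJ)/def2-SVP. The calculation gives C3-O2 with a bond order of 0.18 at the transition state and N7-H7 with a bond order of 0.68. In terms of progress, C3-O2 has covered 76% of the way to its product bond order. For the proton's old bond, N7-H7 has covered 30% of the way to its product bond order. For its new bond, O5-H7 has covered 28% of the way to its product bond order. Averaged, the three forming and breaking bonds have made 45% of their change in bond order on average. As for the sequence, along the path C3-O2 changes before N7-H7, and the path has a single stage.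

Where does the charge go? At the start the calculation gives O2 with a charge of -0.39 e at the reactant end of the path. At the saddle point it gives O2 with a charge of -0.56 e at the transition state and O5 with a charge of -0.55 e. The two formate bonds come out as C4-O2 with a bond order of 1.49 and C4-O5 with a bond order of 1.48.

Now the energy. A word on conventions: energies are given in electronic energy at ωB97M-V/def2-TZVP//B3LYP-D3(BJ)/def2-SVP in the gas phase, unless something else is named, and a barrier is counted from the minimum at the reactant end of the path. The calculation gives a 13.3 kcal/mol barrier in electronic energy above the minimum at the reactant end of the path at ωB97M-V/def2-TZVP//B3LYP-D3(BJ)/def2-SVP in the gas phase. For the whole step it gives a reaction energy of -2.2 kcal/mol in electronic energy between the minima at the two ends of the path at ωB97M-V/def2-TZVP//B3LYP-D3(BJ)/def2-SVP in the gas phase.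

Then the verdicts, one at a time. On the height: the blind forecast of 31.0 kcal/mol for the barrier in electronic energy above the minimum at the reactant end of the path at ωB97M-V/def2-TZVP//B3LYP-D3(BJ)/def2-SVP in the gas phase came out 17.7 kcal/mol too high. On the leaving-group bond: the blind forecast of 1.98 Å for C3-O2 at the transition state came out 0.23 Å too short. On the proton's old bond: the forecast of 1.25 Å for N7-H7 came out 0.16 Å too long. On the place of the saddle point: the blind forecast that the transition state would be central holds: the transition state is central.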